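Take the two drawings before any number, and ask what sits on the reacting atoms. The acetyl member is `C/[N+:9]([CH2-:5])=[CH:7]\[C:3](C)=O.CC[C:1]#[C:8]C>>CC[C:1]1=[C:8](C)[C@@H:7]([C:3](C)=O)[N:9](C)[CH2:5]1`, and the vinyl member is `C=C/[CH:7]=[N+:9](\C)[CH2-:5].CC[C:1]#[C:8]C>>C=C[C@@H:7]1[N:9](C)[CH2:5][C:1](CC)=[C:8]1C`. What do you see in each? One partner is a chain of three atoms, C5, N9 and C7, with a formal negative charge on the methylene carbon C5, a formal positive charge on N9, a methyl group on N9 and a double bond from N9 to C7. The other partner is the same alkyne in both reactions, with an ethyl group on C1 and a methyl group on C8. Two bonds must form, C7-C8 and C5-C1, and a five-membered ring closes.

Where is the one change? It sits on C7, an atom that gains a bond: an acetyl group in one member, a vinyl group in the other.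

What would you expect from the structures alone? The forecaster reasoned that the ylide would donate from its filled frontier orbital into the empty orbital of the alkyne. It reasoned that the acetyl group would delocalize the negative charge onto oxygen, and that this would stabilize the separated ylide and pull that orbital down. It thought the vinyl group would delocalize the charge only weakly. The forecaster expected the vinyl member to have the lower barrier, and it guessed the size of the gap as well.

Energies are given in electronic energy at ωB97M-V/def2-TZVP//B3LYP-D3(BJ)/def2-SVP in the gas phase and a barrier is counted from the separated molecules, unless something else is named. The blind forecast that the vinyl member would have the lower barrier holds: the barrier in electronic energy above the separated molecules at ωB97M-V/def2-TZVP//B3LYP-D3(BJ)/def2-SVP in the gas phase for the acetyl member, 7.5 kcal/mol, is higher than that for the vinyl member, 3.0 kcal/mol. On the size of the gap, the blind forecast of 3.0 kcal/mol for the gap by which the vinyl member would lie below the other, both barriers taken in electronic energy above the separated molecules at ωB97M-V/def2-TZVP//B3LYP-D3(BJ)/def2-SVP in the gas phase, came out 1.5 kcal/mol too small, which counts as a hit.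

What does the swap on C7 do to the barrier? The barrier in electronic energy above the separated molecules at ωB97M-V/def2-TZVP//B3LYP-D3(BJ)/def2-SVP in the gas phase of the vinyl member lies 4.5 kcal/mol below that of the acetyl member. For the geometry's own level, the barrier in electronic energy above the separated molecules at B3LYP-D3(BJ)/def2-SVP in the gas phase for the vinyl member, 0.6 kcal/mol, is lower than that for the acetyl member, 4.1 kcal/mol. And where does each path end? The reaction energy in electronic energy between the separate, relaxed molecules of the two sides at ωB97M-V/def2-TZVP//B3LYP-D3(BJ)/def2-SVP in the gas phase for the vinyl member, -81.5 kcal/mol, is lower than that for the acetyl member, -73.7 kcal/mol.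

Now go to the transition states. By bond order is meant the Wiberg bond order in the IAO basis, by charge the IAO charge, at B3LYP-D3(BJ)/def2-SVP. The transition state is early in both members. For the two new bonds, the two members are about the same in the share of its change in bond order that C7-C8 has made, the share of its change in bond order that C5-C1 has made and the charge on C1, all at the transition state.

What differs, then? Look at the charges. Start at C7, the atom carrying the change, where the charge on C7 at the transition state of the acetyl member, -0.19 e, is more negative than that at the transition state of the vinyl member, -0.13 e. At the other end of the three-atom chain, the charge on C5 at the transition state of the vinyl member, -0.26 e, is more negative than that at the transition state of the acetyl member, -0.20 e. On the alkyne carbon C8, the acetyl member shows a charge of -0.07 e on C8 at the transition state of the acetyl member, and the vinyl member shows a charge of -0.09 e on C8 at the transition state of the vinyl member.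

Does the charge on C5 at the transition state go along with the barrier in this pair?

In this pair the lower barrier in electronic energy above the separated molecules at ωB97M-V/def2-TZVP//B3LYP-D3(BJ)/def2-SVP in the gas phase goes with the more negative charge on C5 at the transition state.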